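`CCC(=O)C[N+:9]([B-:3](F)(F)[CH2:4][CH:5]=[CH2:6])=[CH2:8]>>CCC(=O)C[N:9]([B:3](F)F)[CH2:8][CH2:6][CH:5]=[CH2:4]`

`CCCC[N+:9]([B-:3](F)(F)[CH2:4][CH:5]=[CH2:6])=[CH2:8]>>CCCC[N:9]([B:3](F)F)[CH2:8][CH2:6][CH:5]=[CH2:4]`

As drawn, from left to right, either reaction is a transfer of the allyl group from boron to the imine carbon within the adduct of an allylborane with an imine, over a ring of six, giving an aminoborane.

The single change between the two structures lies on the methylene attached to N9: this carbon bears a propanoyl group in the propanoyl member and a propyl group in the propyl member. The propanoyl group is joined to that methylene through its ketone carbonyl carbon, whereas the propyl group is a saturated chain of three carbons. Either group sits further off from the reacting atoms, with the methylene between it and N9. The rest of each molecule is identical. B3 carries a formal negative charge and holds two fluorines, N9 and C4; N9 carries a formal positive charge and is doubly bonded to the methylene end C8. C4 leads through C5 to C6, the alkene end of the allyl group. B3, C4, C5, C6, C8 and N9 make up a ring of six atoms in the reaction. In the same step, C6-C8 forms and C4-B3 breaks. C6-C5 drops to a single bond, C5-C4 rises to a double bond, and N9-C8 drops to a single bond. Each product is an uncharged aminoborane: N9 holds the boron with its two fluorines, the unchanged side chain, and a four-carbon chain running from C8 through C6 and C5 to the new alkene end C4.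

No lower barrier is named where the two lie within 1.0 kcal/mol; either member's barrier starts from the reactant at its lowest located minimum; the kind of energy and the medium stay the same throughout: electronic energy, in the gas phase; the geometries come from B3LYP-D3(BJ)/def2-SVP for both levels. The members are compared by their boat transition states, and the chair ones are left out.

At B3LYP/def2-SVP the calculation gives 13.7 kcal/mol for the propanoyl member and 12.4 kcal/mol for the propyl member; the propyl member's is the lower by 1.3 kcal/mol.

For the propanoyl member the barrier at B3LYP-D3(BJ)/def2-SVP is 11.6 kcal/mol, for the propyl member it is 11.3 kcal/mol; the gap, 0.3 kcal/mol, is too close to call.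

Going from B3LYP/def2-SVP to B3LYP-D3(BJ)/def2-SVP, the barrier of the propanoyl member moves by -2.1 kcal/mol, that of the propyl member by -1.1 kcal/mol; the propyl member's barrier less the propanoyl member's makes a gap of -1.3 kcal/mol before the change and of -0.3 kcal/mol after, a move of 1.0 kcal/mol.

With 101 pairs of 97 reactions of this class counted, a barrier's move has a median size of 1.5 kcal/mol, a gap's move one of 0.3 kcal/mol, and eight of ten gaps move by no more than 1.1 kcal/mol; of the 73 pairs whose gap is called at B3LYP/def2-SVP, the order at B3LYP-D3(BJ)/def2-SVP is the same in 64, the reverse in none and too close to call in 9; this pair is among those counted.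

Turning to a further pair of the class, the estimate of the gap at B3LYP-D3(BJ)/def2-SVP is the gap at B3LYP/def2-SVP, to within 1.1 kcal/mol in eight cases of ten; a barrier by itself moves by 1.5 kcal/mol in the median, at least twice as far as a gap (0.3 kcal/mol); these numbers leave aside how near either level comes to the truth.

Worked on this pair: a move of 1.0 kcal/mol, within the allowance of 1.1 kcal/mol; the order of the two is called at B3LYP/def2-SVP and too close to call at B3LYP-D3(BJ)/def2-SVP.

How often such an estimate holds was counted on some computed cases of the class; for further cases it may hold less often.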